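`CC(C)(C)[C:7](=[O:1])[N-:9][N+:8]#[C:6]c1ccccc1Cl`

The carbonyl carbon C7 of the reactant `CC(C)(C)[C:7](=[O:1])[N-:9][N+:8]#[C:6]c1ccccc1Cl` carries a tert-butyl group and is bonded to the nitrogen N9, while C6, at the other end of the chain, carries a phenyl ring with a chlorine atom on the ring carbon next to the point of attachment; the product is `CC(C)(C)[c:7]1[o:1][c:6](-c2ccccc2Cl)[n:8][n:9]1`. As drawn, from left to right, this step is a ring closure of an N-acyl nitrile imine to a 1,3,4-oxadiazole. In the reactant the labelled atoms form an open chain that runs O1, C7, N9, N8, C6. N9 bears a formal negative charge and N8 a formal positive charge, and the molecule is neutral overall. C6 is bonded to N8 by a triple bond, and O1 is a carbonyl oxygen with C7 as its sole partner. The two ends of this chain, O1 and C6, are the atoms that meet. The product is a five-membered ring of one oxygen, two nitrogens and two carbons, and no atom in it bears a formal charge. The one bond that forms is C6-O1, and no bond between labelled atoms breaks. The product is taken here with localised bonds. C7-O1 drops to a single bond. N9-C7 rises to a double bond. C6-N8, triple in the reactant, is double in the product. O1 has two carbon neighbours in the product, C6 and C7. The energies are electronic, in the gas phase; the geometries come from B3LYP-D3(BJ)/def2-SVP and stay the same at both levels; by reaction energy is meant the difference between the reactant and the product, each at its lowest located minimum. This step's reaction energy reads -35.9 kcal/mol at M06-2X/def2-TZVP and -39.7 kcal/mol at ωB97M-V/def2-TZVP: a shift of -3.8 kcal/mol. In this class, with 134 steps counted, shifts run from -3.6 kcal/mol to -3.1 kcal/mol in eight cases of ten, with a median of -3.3 kcal/mol; this step is not among those counted; it lies under that span. For a further step in this class, take 3.3 kcal/mol off its reaction energy at M06-2X/def2-TZVP to estimate the one at ωB97M-V/def2-TZVP, give or take 0.3 kcal/mol, as far as that span reaches from the median; it is the shift's spread that the margin measures: how near either level comes to the true value is another matter. For this step the rule yields -35.9 kcal/mol less 3.3 kcal/mol, that is -39.2 kcal/mol, against -39.7 kcal/mol at ωB97M-V/def2-TZVP, 0.5 kcal/mol away, outside the margin; the rule aside, 3.8 kcal/mol separates the value at M06-2X/def2-TZVP from the value at ωB97M-V/def2-TZVP.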